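`Fc1ccc([C:2]#[N+:9][O-:4])cc1.COC[CH:1]=[CH2:5]`

C2-C5 and O4-C1 have to form on one pairing; C2-C1 and O4-C5 have to form on the other. I start there, with the drawn structures alone. `Fc1ccc([C:2]#[N+:9][O-:4])cc1` offers C2 and O4 as its reacting ends, with N9 between them. C2 carries the fluorophenyl ring. `COC[CH:1]=[CH2:5]` offers C1 and C5, joined by a double bond. C1 carries the methoxymethyl group, and C5 is the methylene end. C5-C1 drops to a single bond on either pairing. C2-N9 is drawn triple in the reactant and double in the product. O4 and N9 stay joined.

Now I name the fork by what lands on C1. If O4 lands on C1, I have the substituted carbon at oxygen path: `Fc1ccc([C:2]#[N+:9][O-:4])cc1.COC[CH:1]=[CH2:5]>>COC[C@@H:1]1[O:4][N:9]=[C:2](c2ccc(F)cc2)[CH2:5]1`. Its product is `COC[C@H:1]1[CH2:5][C:2](c2ccc(F)cc2)=[N:9][O:4]1`. There O4 is a ring neighbour of C1, and C5 stands between C1 and C2. If C2 lands on C1, I have the substituted carbon at carbon path: `Fc1ccc([C:2]#[N+:9][O-:4])cc1.COC[CH:1]=[CH2:5]>>COC[C@H:1]1[C:2](c2ccc(F)cc2)=[N:9][O:4][CH2:5]1`. Its product is `COC[C@@H:1]1[CH2:5][O:4][N:9]=[C:2]1c1ccc(F)cc1`. There C1 stands between C2 and C5, and O4 is a ring neighbour of C5. Each product is a ring of five atoms, built from C1, C2, N9, O4 and C5. The two products are isomers.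

Three things are open. How long are the new bonds at each transition state? How high is each barrier? Which of the two paths does the calculation favour?

I go through the pairings one at a time. At each transition state the reacting atoms form a ring of five atoms. I take O4 on C1 now. The optimised structure has lengths of 2.23 Å for C2-C5 and 2.35 Å for O4-C1 at the transition state of the substituted carbon at oxygen path. I want bond orders as well. Bond orders are Wiberg bond orders in the IAO basis, at B3LYP-D3(BJ)/def2-SVP. How far has each new bond come? C2-C5 has made 29% of its change in bond order at the transition state of the substituted carbon at oxygen path, and O4-C1 has made 22% of its change in bond order.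

Now I switch to O4 on C5. The optimised structure here has lengths of 2.24 Å for C2-C1 and 2.24 Å for O4-C5 at the transition state of the substituted carbon at carbon path. And the bond orders on this pairing? C2-C1 has made 32% of its change in bond order, and O4-C5 has made 27% of its change in bond order.

Where do the two saddle points sit along the way from reactants to products? The transition state is early in both paths.

Now I need energies. What follows is electronic energy at ωB97M-V/def2-TZVP on geometries from B3LYP-D3(BJ)/def2-SVP in the gas phase wherever nothing else is named, with each barrier counted from the separated molecules. How high is each barrier? From the substituted carbon at oxygen path to the substituted carbon at carbon path the barrier in electronic energy above the separated molecules at ωB97M-V/def2-TZVP//B3LYP-D3(BJ)/def2-SVP in the gas phase goes up by 1.4 kcal/mol, from 12.9 kcal/mol to 14.3 kcal/mol. I commit to the verdict on that gap: the substituted carbon at oxygen path is favoured over the substituted carbon at carbon path, of the paths computed.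

Next I look at the two products, each relaxed on its own. The reaction energy in electronic energy between the separate, relaxed molecules of the two sides at ωB97M-V/def2-TZVP//B3LYP-D3(BJ)/def2-SVP in the gas phase on the substituted carbon at oxygen path, -51.6 kcal/mol, and that on the substituted carbon at carbon path, -50.8 kcal/mol, are about the same.

One more question stays with me. What do the barriers look like with the method that made the geometries? The barrier in electronic energy above the separated molecules at B3LYP-D3(BJ)/def2-SVP in the gas phase on the substituted carbon at oxygen path, 8.3 kcal/mol, and that on the substituted carbon at carbon path, 8.7 kcal/mol, are about the same.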